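`COC(OC)[C@@H:4](C)[c:3]1[n:9][o:6][c:1](=O)[o:8]1>>COC(OC)[C@@H:4](C)[N:9]=[C:3]=[O:8].O=[C:1]=[O:6]`

`CC[C@@H:4](C)[c:3]1[n:9][o:6][c:1](=O)[o:8]1>>CC[C@@H:4](C)[N:9]=[C:3]=[O:8].O=[C:1]=[O:6]`

Each of the two reactions drawn here, read from left to right, is a loss of carbon dioxide from a dioxazolone to an isocyanate (the Lossen type).

The single change between the two structures stands on C4: the dimethoxymethyl member carries there a carbon bearing two methoxy groups, and the ethyl member carries an ethyl group. All else is alike in the two molecules. Each is a five-membered ring of C3, N9, O6, C1 and O8, with a carbonyl oxygen on C1 outside the ring. C3 is the ring carbon that bears the side chain, and C4, the carbon joined to it, also holds a hydrogen and a methyl group. Both members undergo these bond changes as drawn. C4-C3 breaks and C4-N9 forms, so the side chain passes from the ring carbon to the ring nitrogen. N9-O6 breaks and C1-O8 breaks, which opens the ring into two fragments. C3-O8 rises to a double bond, and O6-C1 rises to a double bond. The changed group stands directly on C4, an atom that loses one bond and gains another; the group itself holds none of the labelled atoms. One product is the isocyanate, in which C4 is bound to the chain N9, C3, O8. The other is carbon dioxide, made of C1, O6 and the carbonyl oxygen.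

A barrier means, for both members, the height above the reactant at its lowest located minimum; gaps of 1.0 kcal/mol or less are left uncalled; each structure is the one optimised at B3LYP-D3(BJ)/def2-SVP, whatever the level of its energy; electronic energy and the gas phase apply to every barrier here.

At B3LYP-D3(BJ)/def2-SVP, the dimethoxymethyl member has a barrier of 37.9 kcal/mol and the ethyl member one of 36.8 kcal/mol; the gap is 1.1 kcal/mol, and the lower barrier is the ethyl member's.

At ωB97M-V/def2-TZVP the calculation gives 41.9 kcal/mol for the dimethoxymethyl member and 40.9 kcal/mol for the ethyl member: 1.0 kcal/mol apart, and so too close to call.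

The barriers move by +4.0 kcal/mol for the dimethoxymethyl member and by +4.1 kcal/mol for the ethyl member between B3LYP-D3(BJ)/def2-SVP and ωB97M-V/def2-TZVP; the ethyl member's barrier less the dimethoxymethyl member's makes a gap of -1.1 kcal/mol before the change and of -1.0 kcal/mol after, a move of 0.1 kcal/mol.

For the 269 pairs counted in this class, which 190 reactions make up, a gap moves by 0.3 kcal/mol in the median where a barrier moves by 3.3 kcal/mol (sizes alone), and by 0.7 kcal/mol or less in eight pairs of ten; among the 63 pairs with a called gap at B3LYP-D3(BJ)/def2-SVP the order is the same at ωB97M-V/def2-TZVP for 34, the other way round for 1 and too close to call for 28; the count takes in this pair too.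

Turning to a further pair of the class, what the gap is at B3LYP-D3(BJ)/def2-SVP serves as the estimate at ωB97M-V/def2-TZVP, and eight of ten stay within 0.7 kcal/mol of that; a single barrier is another matter: its median move, 3.3 kcal/mol, is at least twice the gap's, 0.3 kcal/mol; the 0.7 kcal/mol comes from the spread of the gaps' moves and says nothing of the error of either level.

This pair's gap moves by 0.1 kcal/mol, within the allowance of 0.7 kcal/mol; and the order that is called at B3LYP-D3(BJ)/def2-SVP cannot be called at ωB97M-V/def2-TZVP.

How often such an estimate holds was counted on some computed cases of the class; for further cases it may hold less often.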